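Which bonds change when this ring gives up dinitrogen, and what can be said of its barrier?

Start with what sits at the reacting atoms, reading from the drawing `C[C@H:2]1[N:5]=[N:6][CH2:4][CH:3]=[C:7]1C(F)(F)F>>C/[CH:2]=[C:7](/C(F)(F)F)[CH:3]=[CH2:4].[N:5]#[N:6]`: C2 carries a methyl group and one hydrogen, its ring neighbour C7 carries the trifluoromethyl group and no hydrogen, C3 carries one hydrogen, and C4 is a methylene carbon with two. The step drawn here, read from left to right, is a retro-Diels-Alder loss of dinitrogen from a 3,6-dihydropyridazine to a diene.

The reactant `C[C@H:2]1[N:5]=[N:6][CH2:4][CH:3]=[C:7]1C(F)(F)F` is a ring of six atoms. Going round it, C2 is bonded to N5, N5 to N6 by a double bond, N6 to C4, C4 to C3, C3 to C7 by a double bond, and C7 to C2. The two nitrogens bear nothing beyond their ring bonds. C2 is a stereocentre as drawn. Two bonds break, C2-N5 and C4-N6, and these are the two links between the nitrogen pair and the carbons. The two nitrogens leave as one molecule, `[N:5]#[N:6]`, and N6-N5 rises to a triple bond. The four carbons C2, C7, C3 and C4 stay joined as an open chain, the diene `[CH2:4]=[CH:3]/[C:7](=[CH:2]\C)C(F)(F)F`: C2-C7 rises to a double bond, C3-C4 rises to a double bond, and C7-C3 drops to a single bond. C4 now ends the chain as a terminal methylene group, C2 bears its methyl group and hydrogen on a double bond and is a stereocentre no longer, and C7 bears the trifluoromethyl group between the two double bonds. As drawn, the methyl group and the trifluoromethyl group lie trans across C2-C7.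

Geometries from B3LYP-D3(BJ)/def2-SVP; on them electronic energies in the gas phase, barriers from the reactant at its lowest located minimum. At B3LYP-D3(BJ)/def2-SVP this step's barrier is 12.5 kcal/mol, at B3LYP-D3(BJ)/def2-TZVP 10.4 kcal/mol: a move by -2.1 kcal/mol. For that change the class's median is -1.7 kcal/mol over 326 steps computed alike; eight of ten lie between -2.0 kcal/mol and -1.2 kcal/mol; this step lies under the lower end of that span. The barrier at B3LYP-D3(BJ)/def2-SVP with the class's median added came within 0.5 kcal/mol of the barrier at B3LYP-D3(BJ)/def2-TZVP in eight of ten or more of these steps: allow for as much on a next step of the class. Held against this step: the sum, 10.8 kcal/mol, lies 0.4 kcal/mol from the barrier at B3LYP-D3(BJ)/def2-TZVP, 10.4 kcal/mol: inside the allowance.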